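`[N-:8]=[N+:7]=[O:9].C1CC1[CH:6]=[CH2:3]`

Student: What does putting a dimethoxyboryl group in place of a cyclopropyl group on C6 do to this ring closure?

Tutor: In `[N-:8]=[N+:7]=[O:9].C1CC1[CH:6]=[CH2:3]>>C1CC1[C@@H:6]1[N:8]=[N:7][O:9][CH2:3]1` two bonds have to be made, O9-C3 and N8-C6. As drawn, C3-C6 drops to a single bond, and O9-N7 drops to a single bond. No bond breaks outright. The new ring has five atoms: C3, C6, N8, N7 and O9.

Now the one change. The cyclopropyl member starts from `[CH2:3]=[CH:6]C1CC1`, the dimethoxyboryl member from `[CH2:3]=[CH:6]B(OC)OC`, and both meet the same partner, `[N-]=[N+]=O`. The group stands directly on C6, one of the two carbons that take on a new bond. In the dimethoxyboryl member, boron is the atom joined to C6. C3 is the methylene end and carries no group.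

Three questions are open. What does the swap do to the barrier? What does it do at the transition state, to the bond at C6 and to the bond at C3? Where does each reaction end?

Energies are given in electronic energy at ωB97M-V/def2-TZVP//B3LYP-D3(BJ)/def2-SVP in the gas phase and a barrier is counted from the separated molecules, unless something else is named. On the barrier, going from the cyclopropyl member to the dimethoxyboryl member lowers the barrier in electronic energy above the separated molecules at ωB97M-V/def2-TZVP//B3LYP-D3(BJ)/def2-SVP in the gas phase by 4.4 kcal/mol, from 29.7 kcal/mol to 25.3 kcal/mol.

Next, the transition states. By bond order is meant the Wiberg bond order in the IAO basis, at B3LYP-D3(BJ)/def2-SVP. The group sits on C6. The bond to ask about is N8-C6, and then O9-C3 at the methylene end. How far has each come, and how evenly do the two change? The two members are about the same in the mean share of their change in bond order that the two forming bonds have made, the share of its change in bond order that O9-C3 has made, the share of its change in bond order that N8-C6 has made and the synchronicity, all at the transition state.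

Where along the path does the saddle point stand? In the calculation, the transition state is central in both members.

And where does each reaction end? The reaction energy in electronic energy between the separate, relaxed molecules of the two sides at ωB97M-V/def2-TZVP//B3LYP-D3(BJ)/def2-SVP in the gas phase for the cyclopropyl member, -11.2 kcal/mol, and that for the dimethoxyboryl member, -10.8 kcal/mol, are about the same.

You can set this beside the barrier change we began with: the barrier in electronic energy above the separated molecules at B3LYP-D3(BJ)/def2-SVP in the gas phase for the cyclopropyl member, 24.8 kcal/mol, is higher than that for the dimethoxyboryl member, 20.1 kcal/mol.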